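`CC(=O)[C@@H:7](C)[CH2:8][N+:9](C)(C)[O-:5]`

What happens to H7-O5, H7-C7 and C8-N9 in `CC(=O)[C@@H:7](C)[CH2:8][N+:9](C)(C)[O-:5]>>CC(=O)[C:7](C)=[CH2:8].C[N:9](C)[OH:5]`?

The step drawn here, read from left to right, is a Cope elimination.

H7-O5 forms, while H7-C7 and C8-N9 break. Let us begin with the left side, where there is one molecule, `CC(=O)[C@@H:7](C)[CH2:8][N+:9](C)(C)[O-:5]`. It is an amine oxide and neutral overall: N9 carries a formal positive charge and O5, bonded to it, a formal negative charge. Besides O5 and C8, N9 bears two methyl groups. C8 is a methylene carbon lying between N9 and C7. C7 is a stereocentre as drawn, and it carries H7, a methyl group and an acetyl group besides C8. Read along the chain, the atoms run H7, C7, C8, N9, O5, and the new bond joins the two ends of that chain.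

The right side has two molecules. The first, `[CH2:8]=[C:7](C)C(C)=O`, is an enone: C7-C8 rises to a double bond, C8 is now a terminal methylene carbon, and the acetyl group stands on C7, which is no longer a stereocentre. The second, `C[N:9](C)[OH:5]`, is a hydroxylamine, in which the former H7 is bonded to O5. Neither N9 nor O5 carries a formal charge on this side.

Throughout this class one molecule becomes two; each reaction energy is the difference between the separate, relaxed molecules of the two sides: what the product side has, less what the reactant side has; everything here is at B3LYP-D3(BJ)/def2-SVP in the gas phase, the geometries and harmonic frequencies too; 298.15 K, every species an ideal gas at 1 atm. The correction of this step is -17.8 kcal/mol: its reaction energy is 4.8 kcal/mol in electronic energy and -13.0 kcal/mol in free energy. One molecule ends as two, so vibration has turned into free motion: the entropy term alone comes to -14.7 kcal/mol; zero-point energy and thermal enthalpy make up the other -3.1 kcal/mol of the correction. Class aside, over 8,144 computed steps in which one molecule becomes two, none larger than 24 non-hydrogen atoms, the median of the corrections is -15.1 kcal/mol and four in five fall between -17.1 kcal/mol and -13.3 kcal/mol; so a step of no known class is estimated by its electronic reaction energy less 15.1 kcal/mol, with 2.0 kcal/mol as the margin. The margin is too narrow for some kinds of splitting, though, which take off about 18 kcal/mol. Among 66 counted steps of this class the median correction is -17.1 kcal/mol; -18.4 kcal/mol to -16.2 kcal/mol holds four in five; this step's own correction lies inside that range. The finer rule puts the reaction energy in free energy of a further step of the class at its electronic reaction energy less 17.1 kcal/mol, margin 1.3 kcal/mol, as far as that range reaches from the median; both margins are on the correction between the two kinds of energy, neither on the level's own error. Here the rule by the count of molecules yields -10.3 kcal/mol and the calculation -13.0 kcal/mol: a gap of 2.7 kcal/mol, outside that rule's margin of 2.0 kcal/mol. The class's rule on this step: 4.8 kcal/mol less 17.1 kcal/mol gives -12.3 kcal/mol, 0.7 kcal/mol from the computed -13.0 kcal/mol, inside the class's margin of 1.3 kcal/mol; of the two the class's rule lands nearer.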